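`C[C@H:2]1[CH:7]=[C:8](c2ccc(C#N)cc2)[CH2:5][C:3]1=[O:4]>>C/[CH:2]=[CH:7]/[C:8](c1ccc(C#N)cc1)=[CH2:5].[C-:3]#[O+:4]`

`C[C@H:2]1[CH:7]=[C:8](C=O)[CH2:5][C:3]1=[O:4]>>C/[CH:2]=[CH:7]/[C:8](C=O)=[CH2:5].[C-:3]#[O+:4]`

Each of the two reactions drawn here, read from left to right, is a cheletropic loss of carbon monoxide from a cyclic ketone to a diene.

What stays the same in the 4-cyanophenyl member and the formyl member: the reactant is a five-membered cyclic ketone with one carbon-carbon double bond in the ring and a methyl group on a ring carbon. Going round the ring, the carbonyl carbon C3 carries O4 and is bonded to C2 and C5. C2 bears the methyl group and one hydrogen, and it is bonded to C7. C7 is double-bonded to C8, and C8 is bonded to C5, a methylene carbon.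

Two bonds break, C2-C3 and C5-C3, both at C3, so the carbonyl unit leaves the ring as carbon monoxide. In the same step C3-O4 rises to a triple bond, C2-C7 rises to a double bond, C8-C5 rises to a double bond, and C7-C8 drops to a single bond.

The one change sits on C8. The 4-cyanophenyl member has a benzene ring there, with the cyano group at the position opposite the attachment; the formyl member has an aldehyde group there. C8 is in neither breaking bond, and it is a direct neighbour of C5, which loses its bond to C3. So the group sits next to an atom that loses a bond.

The products are carbon monoxide and an open-chain diene with the methyl group at C2, a methylene end at C5, and the varied group on the inner carbon C8.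

Each structure is the one optimised in the gas phase, with the solvent model added by a single-point calculation; for either member a barrier is the height above the reactant at its lowest located minimum; no lower barrier is named where the two lie within 1.0 kcal/mol; the kind of energy and the level stay the same throughout: electronic energy, at B3LYP-D3(BJ)/def2-SVP.

For the 4-cyanophenyl member the barrier in the gas phase is 52.4 kcal/mol, for the formyl member it is 49.6 kcal/mol, a gap of 2.8 kcal/mol with the formyl member as the lower.

In a conductor-like polarizable continuum model of acetonitrile, the 4-cyanophenyl member has a barrier of 54.7 kcal/mol and the formyl member one of 51.4 kcal/mol, a gap of 3.3 kcal/mol with the formyl member as the lower.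

Going from the gas phase to the conductor-like model of acetonitrile, the barrier of the 4-cyanophenyl member moves by +2.3 kcal/mol, that of the formyl member by +1.8 kcal/mol; the gap between the two, counted as the formyl member's barrier less the 4-cyanophenyl member's, changes from -2.8 kcal/mol to -3.3 kcal/mol, by 0.5 kcal/mol.

Over 320 counted pairs, made of 264 reactions of this class, a barrier's move has a median size of 2.0 kcal/mol, a gap's move one of 0.3 kcal/mol, and eight of ten gaps move by no more than 0.6 kcal/mol; where the gap is called in the gas phase, in 131 pairs, the order holds in the conductor-like model of acetonitrile in 116, turns in none and is too close to call in 15; this pair is one of those counted.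

With a further pair of the class in view, the estimate of the gap in the conductor-like model of acetonitrile is the gap in the gas phase, to within 0.6 kcal/mol in eight cases of ten; a single barrier is another matter: its median move, 2.0 kcal/mol, is at least twice the gap's, 0.3 kcal/mol; what is counted is what the change of medium does to a pair's gap, not the error of the continuum model.

This pair's gap moves by 0.5 kcal/mol, within the allowance of 0.6 kcal/mol; the formyl member has the lower barrier in the gas phase and in the conductor-like model of acetonitrile alike: the order holds.

How often such an estimate holds was counted on some computed cases of the class; for further cases it may hold less often.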